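Read from the drawn structures, the reaction is `O1[C@H](CO)[C@H](O)[C@@H]([C@@H]([OH:1])[C@H]1OC)OCc1cc2ccccc2oc1=O.O=[C:2]([n+:5]1ccn(c1)C)C.O=C(C(C)C)[O-:3]>>O(C)[C@@H]1[C@@H]([C@H]([C@@H](O)[C@H](O1)CO)OCc1cc2c(cccc2)oc1=O)[O:1][C:2](=O)C.C(=O)([OH:3])C(C)C.Cn1cc[n:5]c1`. The substrate contains a six-membered ring with one ring oxygen. O1 is a hydroxyl oxygen on a ring carbon, and H1 is its hydrogen. One neighbouring ring carbon bears a methoxy group as well as the ring oxygen, and the other bears an ether oxygen with an arylmethyl group. C2 is the carbonyl carbon of an acetyl group, bonded to a methyl group, the carbonyl oxygen and N5. N5 is a ring nitrogen of the methylimidazolium cation and carries the formal positive charge as drawn. O3 is an oxygen of the isobutyrate, whose carboxylate group carries the formal negative charge. Between the two sides, O1-C2 forms and H1-O3 forms, while C2-N5 breaks and O1-H1 breaks. The step is an acyl transfer from an acyl imidazolium ion to an alcohol, with a carboxylate taking the proton.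

The forecaster judged the acyl imidazolium a very activated acyl donor, since its leaving group would depart as a neutral ring. The forecaster reasoned that a carboxylate should not fully deprotonate an alcohol, because the alkoxide would be the stronger base. It argued that H1 should move only as O1 bonds to C2, when O1 would become far more acidic. It pictured the two processes as tightly coupled, with H1 near the midpoint between the two oxygens. The forecaster expected H1 to lie somewhat closer to O3 than to O1, since O1 would grow more acidic and the carboxylate should be a good base. The forecaster assumed that the ion pair would be strongly stabilised by electrostatic attraction. It thought that the carboxylate would have to loosen that contact to engage the hydroxyl hydrogen. It concluded that the strong electrophile and the well-placed base should keep the barrier below that of an ordinary uncatalysed ester formation.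

How long are the forming and breaking bonds at the saddle point? The calculation places O1-C2 at 2.19 Å and H1-O3 at 1.13 Å and C2-N5 at 1.49 Å and O1-H1 at 1.31 Å at the saddle point. The guess of 1.18 Å for H1-O3 turned out 0.05 Å too long. On the O1 side of the proton, the forecast of 1.25 Å for O1-H1 turned out 0.06 Å too short. The breaking bonds measure a C2-N5 distance of 1.45 Å at the start of the path and an O1-H1 distance of 0.98 Å in the path's first minimum. The forming bonds measure an O1-C2 distance of 1.35 Å at the path's end and an H1-O3 distance of 0.99 Å at the product end.

GFN2-xTB yielded the Wiberg bond orders. The bonds at C2 carry an O1-C2 bond order of 0.21 in the transition state and a C2-N5 bond order of 0.87. The bonds at H1 carry an H1-O3 bond order of 0.54 and an O1-H1 bond order of 0.27.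

Now the height of the step. A neural network potential named OrbMol v2 produced structures and energies. The potential was fitted to ωB97M-V/def2-TZVPD. The electronic energies were corrected by a small network trained on similar steps at the potential's target DFT level. The scale is gas-phase electronic energy, from the minimum on the reactant side; at the start of the path the molecules form a single complex. The calculation yields a barrier of 10.7 kcal/mol. The blind forecast of 10.0 kcal/mol for the barrier proved 0.7 kcal/mol too low. The overall balance is a -21.1 kcal/mol reaction energy from one end of the path to the other, where the products stay together as one complex. Just one starting arrangement and conformer of the partners was followed. Zero-point energy is missing from the electronic energies, while a hydrogen moves in this step. Not drawn is a hydrogen bond at the start and at the end, from H1 to a bridging oxygen (three bonds from O1). At the end of this path the imidazole has left the carbon; a shallow tetrahedral adduct on the way is not ruled out at the reference level.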